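`[CH2:6]=[NH+:3][CH2-:7].Fc1c(F)c(F)c([C:2]#[CH:5])c(F)c1F>>Fc1c(F)c(F)c([C:2]2=[CH:5][CH2:6][NH:3][CH2:7]2)c(F)c1F`

`[CH2:6]=[NH+:3][CH2-:7].Fc1cccc([C:2]#[CH:5])c1>>Fc1cccc([C:2]2=[CH:5][CH2:6][NH:3][CH2:7]2)c1`

One class holds both reactions shown: taken from left to right as drawn, either one is a 1,3-dipolar cycloaddition of an azomethine ylide to an alkyne.

The single change between the two reactions is the ring on the alkyne: a pentafluorophenyl group in the pentafluorophenyl member, a 3-fluorophenyl group in the 3-fluorophenyl member. That ring has five fluorines in the pentafluorophenyl member; in the 3-fluorophenyl member it has one, and the other four open ring positions hold hydrogen. On the left of each reaction stand two molecules. One is the azomethine ylide, a three-atom chain: the methylene C6 is double-bonded to N3, and N3, which carries the plus charge and one hydrogen, is bonded to the methylene C7, which carries the minus charge. The other is the terminal alkyne: C5 holds a hydrogen and is triple-bonded to C2, and C2 holds the ring. On the right stands one neutral molecule with a five-membered ring made of C2, C5, C6, N3 and C7. Two bonds are new there, C6-C5 and C7-C2. C6-N3 drops to a single bond. C5-C2 drops to a double bond. The formal charges on N3 and C7 are gone. The changed group sits directly on C2, one of the atoms whose bonds change, on the left at the end of the alkyne and on the right on the double bond of the new ring. In the pentafluorophenyl member two fluorines stand on the ring carbons next to the one bonded to C2, and three stand further off; in the 3-fluorophenyl member the one fluorine stands two ring bonds away from that carbon.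

One definition serves both members: right-hand side less left-hand side, taken between the separate, relaxed molecules of the two sides; only the level changes; the reaction energies stay electronic and in the gas phase; reaction energies are ranked with their signs, the more negative being the lower, and not ranked at 1.0 kcal/mol or less apart; at neither level is a structure relaxed again: reactants and products stand as optimised at B3LYP-D3(BJ)/def2-SVP.

Taken at B3LYP-D3(BJ)/def2-SVP, the reaction energy is -85.2 kcal/mol in the pentafluorophenyl member's case and -83.7 kcal/mol in the 3-fluorophenyl member's, so that the pentafluorophenyl member lies 1.5 kcal/mol lower.

At ωB97M-V/def2-TZVP the pentafluorophenyl member shows a reaction energy of -88.8 kcal/mol, the 3-fluorophenyl member one of -87.9 kcal/mol: a difference of 0.9 kcal/mol, too close to call.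

The difference, the 3-fluorophenyl member's reaction energy less the pentafluorophenyl member's, is itself a reaction energy: that of a formal exchange, the 3-fluorophenyl member's reaction run forwards and the pentafluorophenyl member's run backwards.

Putting ωB97M-V/def2-TZVP in place of B3LYP-D3(BJ)/def2-SVP shifts the pentafluorophenyl member's reaction energy by -3.6 kcal/mol and the 3-fluorophenyl member's by -4.2 kcal/mol: the difference goes from +1.5 kcal/mol to +0.9 kcal/mol, a change of 0.6 kcal/mol.

The count for this class covers 545 pairs built from 374 reactions: one reaction energy shifts by 3.6 kcal/mol and a pair's difference by 0.8 kcal/mol (median sizes); in eight pairs out of ten the difference changes by 1.9 kcal/mol at most; 468 pairs can be ranked at B3LYP-D3(BJ)/def2-SVP, and at ωB97M-V/def2-TZVP the ranking is unchanged in 447, reversed in none and lost, as too close, in 21; that count includes this pair.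

On a further pair from this class, take the difference as it stands at B3LYP-D3(BJ)/def2-SVP and use that value at ωB97M-V/def2-TZVP: eight pairs out of ten stay within 1.9 kcal/mol; the lower member stays the lower in 447 of 468 pairs that can be ranked; the 0.8 kcal/mol of a difference compares with 3.6 kcal/mol for a reaction energy on its own: at least double; the 1.9 kcal/mol reflects how the differences scatter, not how accurate either level is.

This pair: a change of 0.6 kcal/mol in the difference, within the 1.9 kcal/mol that covers eight pairs in ten; the ranking that can be given at B3LYP-D3(BJ)/def2-SVP, with the pentafluorophenyl member lower, is too close to call at ωB97M-V/def2-TZVP.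

How often such an estimate holds was counted on some computed cases of the class; for further cases it may hold less often.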